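What could the forecaster see? Only the drawn structures, the bonds that change, and the question asked. No geometry, no energy, no bond order. I put myself in the same seat and read the drawings.

The whole step is `O[CH:1]=[CH2:7].[H]/N=[CH:5]\[NH2:3]>>[H]/N=[CH:5]\[CH2:7][C@H:1](O)[NH2:3]`. One reactant is `O[CH:1]=[CH2:7]`. The other is `[H]/N=[CH:5]\[NH2:3]`. The product is a single molecule, `[H]/N=[CH:5]\[CH2:7][C@H:1](O)[NH2:3]`.

I go through the bonds. C5-C7 forms. N3-C1 forms. N3-C5 breaks. C1-C7 drops to a single bond. The reacting atoms are C1, C7, C5 and N3, so they make a ring of four atoms at the saddle point. I commit to that list and go on.

Now the forecaster's reasoning. The forecaster reasoned that a four-centre exchange of this kind is poorly matched in its orbitals, so the barrier should be large. It thought that the hydroxyl group on C1 pushes electron density onto C7, and that C7 could therefore reach for C5. The forecaster pictured C5 as the electrophilic carbon of the other reactant. It reasoned that N3 could attack C1, and it mistakenly thought that the imine nitrogen could hold the electron pair released from N3-C5 (that pair would leave with N3; the imine nitrogen can take up only the C=N π pair). To the forecaster these polar effects would soften the barrier only somewhat. For the geometry, the forecaster expected C5-C7 to be a weak partial bond at the saddle point. It expected N3-C5 to be stretched but still unsevered. The forecaster judged bond making and bond breaking to be about equally advanced, and it guessed a moderately exothermic reaction, so it guessed a central transition state.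

Now the calculation. Geometry comes before energy. At the four-membered ring the calculation gives 1.72 Å for C5-C7 and 2.00 Å for N3-C1 and 1.56 Å for N3-C5 at the transition state. I want bond orders next, and I fix the terms: by bond order is meant the Wiberg bond order in the IAO basis, by charge the IAO charge, at B3LYP-D3(BJ)/def2-SVP on the data set's geometries. The calculation gives a C5-C7 bond order of 0.70 at the transition state and an N3-C1 bond order of 0.44. For the breaking bond it gives an N3-C5 bond order of 0.81. For the former double bond it gives a C1-C7 bond order of 1.14. How far has each bond come? On the two new bonds: C5-C7 has made 69% of its change in bond order, and N3-C1 has made 43% of its change in bond order. On the old one: N3-C5 has made 32% of its change in bond order. So bond making runs ahead of bond breaking, where the forecaster had judged them about equally advanced. As an average, the three forming and breaking bonds have made 48% of their change in bond order on average. The charges show C7 with a charge of -0.38 e and C5 with a charge of 0.13 e.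

Now I need energies. The convention: what follows is electronic energy at B3LYP-D3/TZVP in the gas phase wherever nothing else is named, with each barrier counted from the separate reactants, each as the data set optimised it on its own. The energies are the RGD1 data set's own, at B3LYP-D3/TZVP; the set assigned the saddle point to this reaction with a trained classifier and reports no path followed from it at a DFT level; bond orders and charges are ours, at B3LYP-D3(BJ)/def2-SVP on the data set's geometries. The calculation gives a barrier of 55.3 kcal/mol in electronic energy at B3LYP-D3/TZVP in the gas phase (above the separate reactants, each as the data set optimised it on its own). For the two sides it gives a reaction energy of -16.4 kcal/mol in electronic energy at B3LYP-D3/TZVP in the gas phase (between the molecules of the two sides, each as the data set optimised it on its own). For the way back it gives a reverse barrier of 71.7 kcal/mol in electronic energy at B3LYP-D3/TZVP in the gas phase (above the product as the data set optimised it on its own).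

Now the verdicts, one guess after another. On the height: the blind forecast of 49.0 kcal/mol for the barrier in electronic energy at B3LYP-D3/TZVP in the gas phase (above the separate reactants, each as the data set optimised it on its own) came out 6.3 kcal/mol too low. On the new carbon-carbon bond: the blind forecast of 2.15 Å for C5-C7 at the transition state came out 0.43 Å too long. On the old carbon-nitrogen bond: the forecast of 1.85 Å for N3-C5 came out 0.29 Å too long. On the position of the saddle point: the blind forecast that the transition state would be central holds: this is a central transition state.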